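How high is the barrier of this step, and how far does its number differ from one level of theory to the next?

Start from the two bonds that the drawing names in `COc1cccc([C:9]#[C:5][CH2:1][S:3][CH:7]=[CH2:8])c1>>COc1cccc([C:9]([CH2:8][CH:7]=[S:3])=[C:5]=[CH2:1])c1`: C8-C9 forms and S3-C1 breaks. C9 is the alkyne carbon that bears the methoxyphenyl ring, C8 is the terminal carbon of the vinyl group on sulfur, and S3 links C1 to C7 in the reactant. Around those two bonds the drawing shows further changes: C7-S3 rises to a double bond, C1-C5 rises to a double bond, and C8-C7 drops to a single bond. C5-C9 is drawn triple on the left and double on the right. C1, C5 and C9 make up the allene of the product.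

The step drawn here, read from left to right, is a propargyl Claisen-type [3,3]-sigmatropic rearrangement to an allene.

At the saddle point, the reacting atoms C1, S3, C7, C8, C9 and C5 form a ring of six atoms. That saddle point and the minima on both sides were optimised at B3LYP-D3(BJ)/def2-SVP, and each of the other levels is a single point on those geometries. Two questions are open. How high does the saddle point stand above the reactant at each level, and where does the product lie against the reactant?

Unless the sentence names something else, read every energy as electronic energy at B3LYP-D3(BJ)/def2-SVP in the gas phase and every barrier as measured from the reactant at its lowest located minimum.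

Begin with the level that found the structures. For this step the calculation arrives at a barrier that comes to 22.7 kcal/mol above the reactant at its lowest located minimum, in electronic energy at B3LYP-D3(BJ)/def2-SVP in the gas phase. The product side of the step carries a reaction energy that comes to -5.9 kcal/mol between the reactant and the product, each at its lowest located minimum, in electronic energy at B3LYP-D3(BJ)/def2-SVP in the gas phase.

What does B3LYP/def2-SVP, with its identical basis set, make of the same structures? The saddle point comes out with a barrier that comes to 26.4 kcal/mol above the reactant at its lowest located minimum, in electronic energy at B3LYP/def2-SVP//B3LYP-D3(BJ)/def2-SVP in the gas phase. For the product there is a reaction energy that comes to -3.5 kcal/mol between the reactant and the product, each at its lowest located minimum, in electronic energy at B3LYP/def2-SVP//B3LYP-D3(BJ)/def2-SVP in the gas phase. Going from B3LYP-D3(BJ)/def2-SVP to B3LYP/def2-SVP//B3LYP-D3(BJ)/def2-SVP, in electronic energy in the gas phase, raises the barrier, counted from the reactant at its lowest located minimum, by 3.7 kcal/mol.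

Now take another functional and another basis set: what does M06-2X/6-311+G(d,p) say? Here the step has a barrier that comes to 26.7 kcal/mol above the reactant at its lowest located minimum, in electronic energy at M06-2X/6-311+G(d,p)//B3LYP-D3(BJ)/def2-SVP in the gas phase. Its product stands at a reaction energy that comes to -3.5 kcal/mol between the reactant and the product, each at its lowest located minimum, in electronic energy at M06-2X/6-311+G(d,p)//B3LYP-D3(BJ)/def2-SVP in the gas phase. Going from B3LYP-D3(BJ)/def2-SVP to M06-2X/6-311+G(d,p)//B3LYP-D3(BJ)/def2-SVP, in electronic energy in the gas phase, raises the barrier, counted from the reactant at its lowest located minimum, by 4.0 kcal/mol.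

And ωB97X-D/6-311+G(d,p), with that same basis set and a third functional? The saddle point now carries a barrier that comes to 28.4 kcal/mol above the reactant at its lowest located minimum, in electronic energy at ωB97X-D/6-311+G(d,p)//B3LYP-D3(BJ)/def2-SVP in the gas phase. The two minima are separated by a reaction energy that comes to -5.5 kcal/mol between the reactant and the product, each at its lowest located minimum, in electronic energy at ωB97X-D/6-311+G(d,p)//B3LYP-D3(BJ)/def2-SVP in the gas phase. Going from B3LYP-D3(BJ)/def2-SVP to ωB97X-D/6-311+G(d,p)//B3LYP-D3(BJ)/def2-SVP, in electronic energy in the gas phase, raises the barrier, counted from the reactant at its lowest located minimum, by 5.7 kcal/mol.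

One basis set remains to try with that functional: how do the numbers read at ωB97X-D/def2-TZVP? The step shows a barrier that comes to 29.7 kcal/mol above the reactant at its lowest located minimum, in electronic energy at ωB97X-D/def2-TZVP//B3LYP-D3(BJ)/def2-SVP in the gas phase. On the product side stands a reaction energy that comes to -3.6 kcal/mol between the reactant and the product, each at its lowest located minimum, in electronic energy at ωB97X-D/def2-TZVP//B3LYP-D3(BJ)/def2-SVP in the gas phase. Going from B3LYP-D3(BJ)/def2-SVP to ωB97X-D/def2-TZVP//B3LYP-D3(BJ)/def2-SVP, in electronic energy in the gas phase, raises the barrier, counted from the reactant at its lowest located minimum, by 7.0 kcal/mol.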